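The forecaster thought at once of a four-membered arrangement when it saw `[H]/N=[CH:4]\[C@H:5](C)[C@H:1](N)[NH:9]N` and what it has to become. The drawn structures say this much: the reactant is one chain in which C4, the imine carbon, is bonded to C5, C5 to C1, and C1 to N9 of the hydrazino group. The products are `C/[CH:5]=[CH:1]\N` and `[H]/N=[CH:4]\[NH:9]N`. Between the two pictures N9-C4 forms, C5-C4 breaks and C1-N9 breaks, while C1-C5 rises to a double bond. The four reacting atoms make a ring of four.

The forecaster reasoned that a four-center switch of this kind should be costly to reach. It argued that the substituents would soften the cost. In the forecaster's view the amino group on C1 would feed its lone pair toward C1 as N9 departs, so that the cleavage of C1-N9 should be rather developed at the saddle point. The forecaster held that the imine nitrogen on C4 would take up electron density as N9 adds, so that N9-C4 could be fairly developed too. The forecaster thought that the terminal amino group would make N9 a better nucleophile and that the methyl group on C5 would mildly help the new alkene. The forecaster concluded that this push and pull should bring the barrier down from what an unassisted four-center step would demand. For the geometry it expected a clearly stretched C1-N9, and it expected N9-C4 to be slightly shorter than that. The forecaster judged that all three bonds would be partly changed, and it guessed a central transition state.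

Now the geometry of the saddle point. The calculation gives 1.56 Å for N9-C4 and 1.68 Å for C5-C4 and 2.04 Å for C1-N9 at the transition state. A word on terms: by bond order is meant the Wiberg bond order in the IAO basis, by charge the IAO charge, at B3LYP-D3(BJ)/def2-SVP on the data set's geometries. For the new bond the calculation gives a bond order of 0.79 for N9-C4 at the transition state, and for the hydrazino bond to the old carbon a bond order of 0.40 for C1-N9. On the carbon-carbon bond that has to go: C5-C4 has made 24% of its change in bond order, and at the transition state, C5-C4 is less advanced than N9-C4. Over the whole set, the three forming and breaking bonds have made 51% of their change in bond order on average at the transition state.

Next the energies, where energies are given in electronic energy at B3LYP-D3/TZVP in the gas phase, unless something else is named, and a barrier is counted from the reactant as the data set optimised it on its own. The energies are the RGD1 data set's own, at B3LYP-D3/TZVP; the set assigned the saddle point to this reaction with a trained classifier and reports no path followed from it at a DFT level; bond orders and charges are ours, at B3LYP-D3(BJ)/def2-SVP on the data set's geometries. The calculation gives a 59.6 kcal/mol barrier in electronic energy at B3LYP-D3/TZVP in the gas phase (above the reactant as the data set optimised it on its own). For the split into two molecules it gives a reaction energy of 9.5 kcal/mol in electronic energy at B3LYP-D3/TZVP in the gas phase (between the molecules of the two sides, each as the data set optimised it on its own). For the back reaction it gives a 50.1 kcal/mol reverse barrier in electronic energy at B3LYP-D3/TZVP in the gas phase (above the separate products, each as the data set optimised it on its own).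

The verdicts can be taken one by one. On the height of the climb: the blind forecast of 39.0 kcal/mol for the barrier in electronic energy at B3LYP-D3/TZVP in the gas phase (above the reactant as the data set optimised it on its own) came out 20.6 kcal/mol too low. On the forming bond: the blind forecast of 1.95 Å for N9-C4 at the transition state came out 0.39 Å too long. On the breaking bond to nitrogen: the forecast of 2.10 Å for C1-N9 came out 0.06 Å too long, which counts as a hit. On the look of the saddle point: the blind forecast that the transition state would be central holds: the saddle point is central.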